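`C[N@@+:8](c1ccc(Br)cc1)([CH2:3][C:5]#[CH:1])[O-:9]`

C1-O9 and C3-N8 are the two bonds to look for in this reaction: `C[N@@+:8](c1ccc(Br)cc1)([CH2:3][C:5]#[CH:1])[O-:9]>>C[N:8](c1ccc(Br)cc1)[O:9][CH:1]=[C:5]=[CH2:3]`. The step drawn here, read from left to right, is a [2,3] shift of propargylamine N-oxides to O-allenyl hydroxylamines. What is the molecule on the left? It is an amine oxide with four different groups on N8, which carries the formal positive charge: a methyl group, a para-bromophenyl ring, the oxygen O9 with its formal negative charge, and the methylene carbon C3. C3 is joined to C5, and C5 is joined by a triple bond to C1, a terminal carbon that bears one hydrogen. What has to change? C1-O9 forms, joining the negatively charged oxygen to that terminal carbon, and C3-N8 breaks, parting the methylene carbon from the nitrogen. Between these two sites, C5-C3 rises to a double bond, and C1-C5, triple on the left, is a double bond on the right. What is new in the product? It carries no formal charges: N8 bears three groups, O9 links N8 to C1, C1 bears O9 and one hydrogen, and C3 is a terminal methylene group doubly bonded to C5, which stands between two double bonds. Harmonic frequencies, geometries and energies all come from B3LYP-D3(BJ)/def2-SVP; an ideal gas, 1 atm, 298.15 K; both barriers are heights above the reactant at its lowest located minimum; throughout this class one molecule passes through the saddle point. A Gibbs free energy of activation adds to the electronic barrier the changes in zero-point energy, thermal enthalpy and, times minus the temperature, entropy. The electronic barrier of this step, 12.6 kcal/mol, becomes 10.6 kcal/mol in free energy: the correction amounts to -2.0 kcal/mol. The entropy term alone comes to -0.3 kcal/mol: a single molecule keeps its translation and nearly all its rotation on the way to the saddle point. Four in five of 36 counted steps of the class show a correction from -2.1 kcal/mol to -0.8 kcal/mol, median -1.8 kcal/mol; this step's correction lies inside that range. With 1.8 kcal/mol taken off, the electronic barrier met the barrier in free energy within 1.0 kcal/mol in at least four of five counted steps; the same serves for a further step of the class. Here: 10.8 kcal/mol with the median correction, 10.6 kcal/mol by the calculation: 0.2 kcal/mol apart, inside the margin.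

How often such an estimate holds was counted on some computed cases of the class; for further cases it may hold less often.

On the same geometries the more reliable ωB97M-V/def2-TZVP gives this step an electronic barrier of 22.6 kcal/mol.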